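On seeing `C=[C:4]([CH:6]=O)/[C:5](O)=[CH:9]\O` beside `C=[C:4]=[C:5](O)[C@H:9](O)[CH:6]=O`, the forecaster thought of a shift of the formyl group along a chain of three carbon atoms. The drawn structures show what has to happen. The formyl carbon C6 is bonded to C4 in the reactant and to C9 in the product. C4-C6 breaks and C9-C6 forms. C5-C9 drops to a single bond, and C5-C4 rises to a double bond, which leaves C4 doubly bonded both to the methylene carbon and to C5. No bond to hydrogen changes.

The forecaster pictured a bridged transition state with C6 roughly equidistant from C4 and C9. It reasoned that the carbonyl group of a migrating acyl unit could take up electron density from the three-carbon fragment. The forecaster argued that the two hydroxyl groups would support the migrating carbon and should bring the barrier down. Against this, the forecaster reasoned that giving up a conjugated carbon-carbon bond to make a cumulated diene would be costly. Weighing the two, it guessed a barrier for an assisted shift that still pays for the cumulated diene. The forecaster thought that this cost would also make the saddle point product-like, so it expected a late transition state. The forming bond should then be somewhat shorter than the breaking one, and the forecaster expected both to be stretched to a similar length.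

Geometry is the natural place to begin with the calculation. In the located saddle point the reacting atoms C4, C5, C9 and C6 form a ring of four atoms, and the path has a single stage. The departing bond starts with C4-C6 measuring 1.49 Å at the reactant end of the path. The optimised saddle point has C4-C6 measuring 2.02 Å at the transition state. For this bond, the forecast of 2.12 Å for C4-C6 was 0.10 Å too long, which counts as a hit. The other contact of C6 is found with C9-C6 measuring 1.99 Å, on the way to C9-C6 measuring 1.53 Å at the product end of the path. The blind forecast of 2.02 Å for C9-C6 at the transition state was 0.03 Å too long, which counts as a hit.

How far the bonding has changed at this geometry is a question for the bond orders. A word on definitions is needed: the charges are IAO charges and the bond orders are of Wiberg's kind, in the IAO basis, at B3LYP-D3(BJ)/def2-SVP. The analysis assigns a bond order of 0.43 for C9-C6 at the transition state and a bond order of 0.43 for C4-C6. Along the carbon chain it gives a bond order of 1.19 for C5-C4 and a bond order of 1.20 for C5-C9. Expressed as progress, C9-C6 stands at 44% of its change in bond order, and C4-C6 stands at 59% of its change in bond order. The average is also available: the two forming and breaking bonds have made 52% of their change in bond order on average. On the position of the saddle point along the path, the blind forecast that the transition state would be late does not hold: this is a central transition state.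

The charges describe the migrating carbon and the two ends of the chain. C6 carries a charge of 0.26 e on C6 at the reactant end of the path and a charge of 0.22 e on C6 at the transition state. For C4 the values are a charge of -0.05 e on C4 at the reactant end of the path and a charge of -0.15 e on C4 at the transition state. C9 has a charge of 0.04 e on C9 at the reactant end of the path and a charge of -0.02 e on C9 at the transition state.

There remain the energies, and their convention comes in advance: unless something else is named, an energy here is an electronic energy at ωB97M-V/def2-TZVP on geometries from B3LYP-D3(BJ)/def2-SVP in the gas phase, and a barrier is counted from the minimum at the reactant end of the path. Across the whole step the calculation yields a reaction energy in electronic energy between the minima at the two ends of the path at ωB97M-V/def2-TZVP//B3LYP-D3(BJ)/def2-SVP in the gas phase that comes to 16.3 kcal/mol. Reaching the four-membered saddle point takes a barrier of 71.0 kcal/mol in electronic energy above the minimum at the reactant end of the path at ωB97M-V/def2-TZVP//B3LYP-D3(BJ)/def2-SVP in the gas phase. Concerning that height, the blind forecast of 40.0 kcal/mol for the barrier in electronic energy above the minimum at the reactant end of the path at ωB97M-V/def2-TZVP//B3LYP-D3(BJ)/def2-SVP in the gas phase was 31.0 kcal/mol too low.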